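Exam question: how high is the barrier of the step `C[C:5]([CH:4]=[CH2:8])=[CH2:6].CC(=O)[C:1]#[C:7]C(F)(F)F>>CC(=O)[C:1]1=[C:7](C(F)(F)F)[CH2:6][C:5](C)=[CH:4][CH2:8]1`, and how far does that number differ from level to level?

The alkyne carbon C1 carries an acetyl group, and its partner C7 carries a trifluoromethyl group. In the other molecule, C5 carries a methyl group and stands next to the methylene end C6, while C4, with one hydrogen, stands next to the methylene end C8. Two bonds form, C8-C1 and C6-C7. C4-C5 rises to a double bond, while C8-C4 and C5-C6 each drop to a single bond. C1-C7 is drawn triple on the left and double on the right. A six-membered ring closes in the product `CC(=O)C1=C(C(F)(F)F)CC(C)=CC1`. The saddle point and the minima on both sides were optimised at B3LYP-D3(BJ)/def2-SVP, and each further level is a single point on those structures. How high does the saddle point stand at each level, what reaction energy goes with each, and how far does each barrier lie from that of the optimisation level?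

The step drawn here, read from left to right, is a Diels-Alder reaction with an alkyne as the dienophile. Turning an acyl group about its bond to the alkyne carbon can give more than one saddle point, and only one of them is given here, so its barrier is not shown to be the lowest; in a check of twelve reactions of ester and ketone alkynes (b3lyp-d3bj with def2-svp, three starts each, one group turned) two or three were found, the next about as high as the lowest on ten.

For the energies, the level is B3LYP-D3(BJ)/def2-SVP in the gas phase, the energies are given in electronic energy and a barrier is counted from the separated molecules, unless something else is named. The calculation starts from a 5.8 kcal/mol barrier at B3LYP-D3(BJ)/def2-SVP in the gas phase, in electronic energy, above the separated molecules. Beside it stands a 4.5 kcal/mol barrier at PBE0-D3(BJ)/def2-SVP//B3LYP-D3(BJ)/def2-SVP in the gas phase, in electronic energy, above the separated molecules. Next comes a 9.2 kcal/mol barrier at M06-2X/6-31G(d)//B3LYP-D3(BJ)/def2-SVP in the gas phase, in electronic energy, above the separated molecules. A further single point yields a 12.3 kcal/mol barrier at M06-2X/def2-TZVP//B3LYP-D3(BJ)/def2-SVP in the gas phase, in electronic energy, above the separated molecules. The last one yields a 12.7 kcal/mol barrier at ωB97M-V/def2-TZVP//B3LYP-D3(BJ)/def2-SVP in the gas phase, in electronic energy, above the separated molecules.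

Now the reaction energies, in the same order of levels. The optimised minima give a -73.0 kcal/mol reaction energy at B3LYP-D3(BJ)/def2-SVP in the gas phase, in electronic energy, between the separate, relaxed molecules of the two sides. Beside it stands a -83.1 kcal/mol reaction energy at PBE0-D3(BJ)/def2-SVP//B3LYP-D3(BJ)/def2-SVP in the gas phase, in electronic energy, between the separate, relaxed molecules of the two sides. Next comes a -76.3 kcal/mol reaction energy at M06-2X/6-31G(d)//B3LYP-D3(BJ)/def2-SVP in the gas phase, in electronic energy, between the separate, relaxed molecules of the two sides. A further single point yields a -68.9 kcal/mol reaction energy at M06-2X/def2-TZVP//B3LYP-D3(BJ)/def2-SVP in the gas phase, in electronic energy, between the separate, relaxed molecules of the two sides. The last one yields a -71.1 kcal/mol reaction energy at ωB97M-V/def2-TZVP//B3LYP-D3(BJ)/def2-SVP in the gas phase, in electronic energy, between the separate, relaxed molecules of the two sides.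

How far, then, does each single-point barrier lie from that of the optimisation level? Taking the levels in the same order, set against B3LYP-D3(BJ)/def2-SVP, PBE0-D3(BJ)/def2-SVP//B3LYP-D3(BJ)/def2-SVP lowers the barrier, counted from the separated molecules, by 1.3 kcal/mol; both barriers are in electronic energy in the gas phase. Next, set against B3LYP-D3(BJ)/def2-SVP, M06-2X/6-31G(d)//B3LYP-D3(BJ)/def2-SVP raises the barrier, counted from the separated molecules, by 3.4 kcal/mol; both barriers are in electronic energy in the gas phase. Then, set against B3LYP-D3(BJ)/def2-SVP, M06-2X/def2-TZVP//B3LYP-D3(BJ)/def2-SVP raises the barrier, counted from the separated molecules, by 6.5 kcal/mol; both barriers are in electronic energy in the gas phase. Last of the four, set against B3LYP-D3(BJ)/def2-SVP, ωB97M-V/def2-TZVP//B3LYP-D3(BJ)/def2-SVP raises the barrier, counted from the separated molecules, by 6.9 kcal/mol; both barriers are in electronic energy in the gas phase.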